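`C[C:6](N)=[O:8].C[CH:9](N)[CH:3](N)[OH:4]`

Exam question: which bonds change in this step between two molecules, how far is its barrier corrected, and what margin belongs on a further step of the same kind? The structures as drawn place a methyl group and an amino group on the carbonyl carbon C6, and an amino group, a hydroxyl group and one hydrogen on C3, whose neighbour C9 bears a methyl group, an amino group and one hydrogen: `C[C:6](N)=[O:8].C[CH:9](N)[CH:3](N)[OH:4]>>N[CH:3]=[O:4].C[C:6](N)([OH:8])[CH:9](C)N`. In this step a carbon-carbon bond forms, a hydrogen-oxygen bond forms, a carbon-carbon bond breaks, a hydrogen-oxygen bond breaks, a carbon-oxygen single bond becomes a double bond and a carbon-oxygen double bond becomes a single bond; the steps of its class, steps that start from two molecules, taken from a public data set and computed anew, all share this pattern of bonds between the same elements. The sorting looks at the changing bonds and at which of them share an atom, at nothing beyond in the molecules; the members hold up to 10 non-hydrogen atoms.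

One molecule, `C[C:6](N)=[O:8]`, is acetamide, with C6 double-bonded to O8. The other, `C[CH:9](N)[CH:3](N)[OH:4]`, is an open chain of three carbons that ends in C3, and C3 holds O4, which carries H4. Each molecule is neutral as drawn, and none of the four structures contains a ring. C3-C9 breaks, which cuts the chain into two parts: C3 with its oxygen and its amino group on one side, and C9 with its methyl group and amino group on the other. C9-C6 forms, and C9 has a new carbon partner. H4 changes partner as well: O4-H4 breaks and H4-O8 forms. C3-O4 rises to a double bond, and C3 becomes the carbonyl carbon of formamide, `N[CH:3]=[O:4]`. C6-O8 drops to a single bond. At the saddle point the reacting atoms form a ring of six atoms: C3, O4, H4, O8, C6 and C9. The other product, `C[CH:9](N)[C:6](C)(N)[OH:8]`, is a chain of four carbons, and C6 now bears C9, a methyl group, an amino group and a hydroxyl group.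

B3LYP-D3(BJ)/def2-SVP for energies, geometries and harmonic frequencies alike, ideal gases at 298.15 K and 1 atm each; in this class two molecules meet at the saddle point, and barriers count from the separated molecules. Three terms lead from the electronic barrier to the free energy of activation: zero-point energy, thermal enthalpy, and minus the temperature times the entropy, each as a change. This step's barrier is 54.8 kcal/mol in electronic energy and 66.1 kcal/mol in free energy: a correction of +11.3 kcal/mol. The entropy term alone comes to +13.3 kcal/mol: at the saddle point two molecules move as one unit, and free motion has turned into vibration. 109 steps counted for the class: a median correction of +10.8 kcal/mol, four in five between +9.4 kcal/mol and +12.7 kcal/mol; this step's correction lies inside that range. On a further step of the class add 10.8 kcal/mol to the electronic barrier and keep a margin of 1.9 kcal/mol: that held in at least four of five counted steps. Tried on this step: 54.8 kcal/mol and 10.8 kcal/mol add up to 65.6 kcal/mol; the calculation gives 66.1 kcal/mol: 0.5 kcal/mol off, inside the margin. On the same geometries the more reliable ωB97M-V/def2-TZVP gives this step an electronic barrier of 69.3 kcal/mol.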